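The forecaster's first thought was that the dipole would insert into an alkane carbon-hydrogen bond in one cyclic act. I want to retell that thought and then check each item.

I set the drawn structures down. The dipole is `C/[N:7]=[NH+:1]/[CH-:6]C`. Its partner is propane, `C[CH2:2]C`. The product is `C[NH:7][NH:1][CH:6](C)[CH:2](C)C`, one molecule. I read off what must change. C6-C2 forms. N7-H2 forms. C2-H2 breaks. The reacting atoms C6, N1, N7, H2 and C2 make a ring of five at the saddle point.

Now the height. The forecaster reasoned that the carbon-hydrogen bond of the alkane is strong and unpolarized. It thought that nothing on propane activates that bond. The forecaster judged that the methyl groups on the dipole would help its two termini only weakly. It also expected extra cost from a hydrogen handed over in a bent, cyclic arrangement. The forecaster concluded that the barrier should be high.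

Now the position. The forecaster argued that the energy release should pull the transition state toward the reactant side. It reasoned that the strength of the breaking bond would push it back toward the middle. The forecaster expected a central transition state. It pictured the carbon-hydrogen bond as stretched but not gone. It expected the nitrogen-hydrogen bond to be substantially formed.

That is the forecast. I turn to the geometry. The calculation gives lengths of 2.53 Å for C6-C2 and 1.20 Å for N7-H2 and 1.51 Å for C2-H2 at the transition state.

Next I ask how much bonding each contact carries. A word on definitions: the charges are IAO charges and the bond orders are of Wiberg's kind, in the IAO basis, at B3LYP-D3(BJ)/def2-SVP on the data set's geometries. The calculation gives a C6-C2 bond order of 0.33 at the transition state, an N7-H2 bond order of 0.57 and a C2-H2 bond order of 0.35. On the two new bonds: the bond order of C6-C2 at the transition state, 0.33, is smaller than that of N7-H2, 0.57. As shares of the whole change: C6-C2 stands at 35% of its change in bond order at the transition state, and N7-H2 stands at 63% of its change in bond order. For the breaking bond, C2-H2 stands at 63% of its change in bond order. On the carbon-carbon bond against the hydrogen's bond to nitrogen: at the transition state, N7-H2 is further along than C6-C2. As an average, the three forming and breaking bonds have made 53% of their change in bond order on average at the transition state.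

The dipole's backbone matters too. There the calculation gives a C6-N1 bond order of 1.36 and an N1-N7 bond order of 1.10. For the charges it gives C2 with a charge of -0.29 e and H2 with a charge of 0.19 e.

Now I need energies. The convention: what follows is electronic energy at B3LYP-D3/TZVP in the gas phase wherever nothing else is named, with each barrier counted from the separate reactants, each as the data set optimised it on its own. The energies are the RGD1 data set's own, at B3LYP-D3/TZVP; the set assigned the saddle point to this reaction with a trained classifier and reports no path followed from it at a DFT level; bond orders and charges are ours, at B3LYP-D3(BJ)/def2-SVP on the data set's geometries. The calculation gives a barrier of 34.8 kcal/mol in electronic energy at B3LYP-D3/TZVP in the gas phase (above the separate reactants, each as the data set optimised it on its own). For the two sides it gives a reaction energy in electronic energy at B3LYP-D3/TZVP in the gas phase (between the molecules of the two sides, each as the data set optimised it on its own) that comes to -29.5 kcal/mol. For the way back it gives a reverse barrier in electronic energy at B3LYP-D3/TZVP in the gas phase (above the product as the data set optimised it on its own) that comes to 64.3 kcal/mol.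

I go item by item. On the barrier: the blind forecast of 39.0 kcal/mol for the barrier in electronic energy at B3LYP-D3/TZVP in the gas phase (above the separate reactants, each as the data set optimised it on its own) came out 4.2 kcal/mol too high. On the position of the saddle point: the blind forecast that the transition state would be central holds: this is a central transition state. On the bond from nitrogen to hydrogen: the blind forecast of 1.30 Å for N7-H2 at the transition state came out 0.10 Å too long, which counts as a hit. On the bond from carbon to hydrogen: the forecast of 1.40 Å for C2-H2 came out 0.11 Å too short, which counts as a hit.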